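`C[C:7]#[N+:5][O-:6].COC[C:2]#[CH:4]>>COC[c:2]1[c:7](C)[n:5][o:6][cH:4]1`

`Fc1cccc([C:7]#[N+:5][O-:6])c1.COC[C:2]#[CH:4]>>COC[c:2]1[c:7](-c2cccc(F)c2)[n:5][o:6][cH:4]1`

The two reactions shown share their class: either one, taken from left to right as drawn, is a 1,3-dipolar cycloaddition of a nitrile oxide to an alkyne.

The single change between the two structures is the group on C7: a methyl group in the methyl member, a 3-fluorophenyl group in the 3-fluorophenyl member. On the left-hand side of each reaction stand two molecules. One is the nitrile oxide, a chain of C7, N5 and O6 in which C7 is triply bonded to N5, N5 carries a positive charge and O6 a negative one. The other is the alkyne, with a triple bond between C2 and C4, a hydrogen on C4 and a methoxymethyl group on C2. On the right-hand side of each reaction stands a single molecule, a ring of five atoms running C2, C7, N5, O6, C4 and back to C2. This ring has two bonds that the left-hand side lacks: the new C7-C2 bond and the new O6-C4 bond. No bond between labelled atoms is gone altogether. C7-N5 and C2-C4 are triple bonds on the left and double bonds in the ring as drawn, and the charges on N5 and O6 are gone. The changed group sits directly on C7 on both sides, and C7 is an atom whose bonds change: it is the end of the new C7-C2 bond and of C7-N5.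

Structures are not part of the comparison: reactants and products are the gas-phase ones in both media; what is compared throughout is the electronic reaction energy at B3LYP-D3(BJ)/def2-SVP; reaction energies are ranked with their signs, the more negative being the lower, and not ranked at 1.0 kcal/mol or less apart; one definition serves both members: right-hand side less left-hand side, taken between the separate, relaxed molecules of the two sides.

The methyl member has a reaction energy of -82.2 kcal/mol in the gas phase, the 3-fluorophenyl member one of -83.5 kcal/mol; the 3-fluorophenyl member's reaction energy is the lower of the two, by 1.3 kcal/mol.

The methyl member's reaction energy in a conductor-like polarizable continuum model of toluene amounts to -80.7 kcal/mol, the 3-fluorophenyl member's to -82.4 kcal/mol, so that the 3-fluorophenyl member lies 1.7 kcal/mol lower.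

On paper, the 3-fluorophenyl member's reaction forwards and the methyl member's backwards add up to an exchange, whose energy is the 3-fluorophenyl member's reaction energy less the methyl member's.

On going from the gas phase to the conductor-like model of toluene the reaction energy of the methyl member shifts by +1.5 kcal/mol, the one of the 3-fluorophenyl member by +1.1 kcal/mol; that takes the difference from -1.3 kcal/mol to -1.7 kcal/mol: a change of 0.4 kcal/mol.

For 245 counted pairs from 172 reactions of the class, this change of medium shifts a reaction energy by 1.2 kcal/mol and the difference within a pair by 0.2 kcal/mol, median sizes; in eight pairs out of ten the difference changes by at most 0.4 kcal/mol; a lower member is named in the gas phase in 156 pairs; in the conductor-like model of toluene that member stays lower in 147, gives way in none, and the call is too close in 9; this pair is one of the pairs counted for the class.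

For one more pair from the class, the difference in the conductor-like model of toluene can be put equal to the one in the gas phase, a rule that is off by 0.4 kcal/mol or less eight times out of ten; the ranking is kept in 147 of 156 ranked pairs; for a single reaction energy the median shift is 1.2 kcal/mol: at least twice a difference's 0.2 kcal/mol; the accuracy of the continuum model is not what these counts test.

Carried over unchanged, this pair's difference would be off by 0.4 kcal/mol, within the 0.4 kcal/mol allowed; and the 3-fluorophenyl member keeps the lower reaction energy from the gas phase to the conductor-like model of toluene.

How often such an estimate holds was counted on some computed cases of the class; for further cases it may hold less often.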